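`C[C:9](/[CH:3]=[N:1]/c1ccco1)=[N+:2]=[N-:8]`

A methyl group sits on C9 and a furan ring on N1 in the step `C[C:9](/[CH:3]=[N:1]/c1ccco1)=[N+:2]=[N-:8]>>C[c:9]1[cH:3][n:1](-c2ccco2)[n:8][n:2]1`. The step drawn here, read from left to right, is a ring closure of an alpha-diazoimine to a 1,2,3-triazole. The reactant is an open chain in which C9 is the diazo carbon: it carries the methyl group, a double bond to N2 and a single bond to C3. N2 bears the formal positive charge and the terminal N8 the formal negative charge. C3 carries one hydrogen and a double bond to N1, and N1 is joined to the furan ring at the ring carbon next to the furan oxygen. The product is a neutral triazole whose five ring atoms run C9, C3, N1, N8, N2. N1-N8 is the new bond, and it closes this ring; the drawing marks no bond as broken. N8 has N2 as its one neighbour in the reactant and N1 as a further neighbour in the product. N1 has two neighbours in the reactant, C3 and the furan carbon, and N8 joins them as a third. With the ring written in alternating bonds, N1-C3 and C9-N2 drop to single bonds and C3-C9 rises to a double bond. Reaction energies are differences between the minima at the two ends of the path; electronic energies in the gas phase are used throughout; the geometries come from B3LYP-D3(BJ)/def2-SVP and stay the same at both levels. For this step the calculation gives a reaction energy of -13.2 kcal/mol at B3LYP/def2-SVP and of -13.9 kcal/mol at B3LYP-D3(BJ)/def2-SVP; that is a shift of -0.7 kcal/mol. In this class, with 38 steps counted, shifts run from -1.2 kcal/mol to -0.9 kcal/mol in eight cases of ten, with a median of -0.9 kcal/mol; among those counted, this step lies over that span. For a further step of this class, the class's rule gives that step's reaction energy at B3LYP-D3(BJ)/def2-SVP as the one at B3LYP/def2-SVP less 0.9 kcal/mol, give or take 0.3 kcal/mol (how far that span reaches from its median); what the margin covers is the shift's spread among the counted steps, not the error of either level. On this step: -13.2 kcal/mol less 0.9 kcal/mol gives -14.1 kcal/mol; the value computed at B3LYP-D3(BJ)/def2-SVP is -13.9 kcal/mol; the difference, 0.2 kcal/mol, is inside the margin; since the margin is the span's longer side, a step beyond the end nearer the median can still lie inside it.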